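`C[N+:7]([CH-:4][C:9](Oc1ccccc1)=[CH2:1])=[CH2:2]>>C[N:7]1[CH:4]=[C:9](Oc2ccccc2)[CH2:1][CH2:2]1`

`CC(C)(C)O[C:9](=[CH2:1])[CH-:4][N+:7](C)=[CH2:2]>>CC(C)(C)O[C:9]1=[CH:4][N:7](C)[CH2:2][CH2:1]1`

The two reactions drawn here belong to one class: read from left to right, each is a 1,5-electrocyclisation of a C-vinyl azomethine ylide.

The single change between the two structures is the group on C9: the phenoxy member bears a phenoxy group there, its oxygen joined to a benzene ring, and the tert-butoxy member bears a tert-butoxy group, its oxygen joined to a carbon with three methyl groups. Each reactant is an open chain of five atoms: C1, C9, C4, N7 and C2. C1 is a terminal methylene carbon, double-bonded to C9. C4 is a carbon with a formal negative charge, bonded to C9 and to N7. N7 has a formal positive charge, carries a methyl group and is double-bonded to the methylene carbon C2. In both reactions one new bond forms, C2-C1, and none breaks. N7-C2 drops to a single bond, C9-C1 drops to a single bond, and C4-C9 rises to a double bond. The formal charges disappear. The changed group sits on C9, which gains no new bonding partner and stands next to C1, an end of the new bond. Each product is a neutral five-membered ring of N7, C4, C9, C1 and C2, with the methyl group on N7 and the phenoxy or tert-butoxy group on C9.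

The barriers are told in electronic energy, in the gas phase; no structure is optimised anew for either level: the geometries are those of B3LYP-D3(BJ)/def2-SVP; a barrier means, for both members, the height above the reactant at its lowest located minimum; no lower barrier is named where the two lie within 1.0 kcal/mol.

The phenoxy member comes to a barrier of 11.9 kcal/mol at B3LYP-D3(BJ)/def2-SVP, the tert-butoxy member to one of 10.1 kcal/mol: the tert-butoxy member has the lower one, by 1.8 kcal/mol.

At B3LYP-D3(BJ)/def2-TZVP the barrier is 13.1 kcal/mol for the phenoxy member and 10.9 kcal/mol for the tert-butoxy member: the tert-butoxy member has the lower one, by 2.2 kcal/mol.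

From B3LYP-D3(BJ)/def2-SVP to B3LYP-D3(BJ)/def2-TZVP the phenoxy member's barrier moves by +1.2 kcal/mol and the tert-butoxy member's by +0.8 kcal/mol; the gap between the two, counted as the tert-butoxy member's barrier less the phenoxy member's, changes from -1.8 kcal/mol to -2.2 kcal/mol, by 0.4 kcal/mol.

Over 123 counted pairs, made of 79 reactions of this class, 0.7 kcal/mol is the median size of a barrier's move and 0.2 kcal/mol that of a gap's; eight of ten gaps move by 0.4 kcal/mol or less; of the 61 pairs whose gap is called at B3LYP-D3(BJ)/def2-SVP, the order is kept at B3LYP-D3(BJ)/def2-TZVP by 55, turned round by none and too close to call for 6; this pair is among those counted.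

As for a further pair of this class, what the gap is at B3LYP-D3(BJ)/def2-SVP serves as the estimate at B3LYP-D3(BJ)/def2-TZVP, and 0.4 kcal/mol is what eight of ten keep within; a single barrier is another matter: its median move, 0.7 kcal/mol, is at least twice the gap's, 0.2 kcal/mol; what is counted is how the change of level carries through a pair, not the error of either level.

The gap of this pair moves by 0.4 kcal/mol, which lies within the 0.4 kcal/mol of eight in ten; the order of the two holds, with the tert-butoxy member the lower at B3LYP-D3(BJ)/def2-SVP as at B3LYP-D3(BJ)/def2-TZVP.

How often such an estimate holds was counted on some computed cases of the class; for further cases it may hold less often.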